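Bonds to make and bonds to break, each between named atoms, stand in the drawing: `[BH3-:4][NH3+:7].C1CC1[N:9]=[CH2:3]>>[BH2:4][NH2:7].C1CC1[NH:9][CH3:3]`. As drawn, from left to right, this step is a transfer of two hydrogens from an amine borane to an imine. H7-N9 and H4-C3 are new on the product side; H7-N7 and B4-H4 are gone. H7 passes from N7 to N9, and H4 passes from B4 to C3. On the left stands the amine borane `[BH3-:4][NH3+:7]`, with B4 joined to N7, a formal negative charge on B4, a formal positive charge on N7, and three hydrogens on each of these two atoms. Beside it stands the imine `[CH2:3]=[N:9]C1CC1`: C3 is a methylene end, double-bonded to N9, and N9 carries a three-membered carbon ring. On the right, `[BH2:4][NH2:7]` has two hydrogens each on B4 and N7 and no formal charges. The other product is the amine `[CH3:3][NH:9]C1CC1`, in which C3-N9 drops to a single bond. C3 is a methyl carbon bearing the former H4, and N9 bears the former H7 beside C3 and the ring. Reaction energies are differences between the separate, relaxed molecules of the two sides; one set of geometries, optimised at B3LYP-D3(BJ)/def2-SVP, serves both levels; all energies are electronic energies in the gas phase. From B3LYP-D3(BJ)/def2-SVP to B3LYP-D3(BJ)/def2-TZVP this step's reaction energy goes from -30.0 kcal/mol to -29.5 kcal/mol: the reaction energy shifts by +0.5 kcal/mol. Within the class, over 127 counted steps, the shift has its median at +1.1 kcal/mol; +0.5 kcal/mol to +1.8 kcal/mol holds eight of ten; this step, one of those counted, lies at the lower end of that span. With a further step of this class in hand, the class's rule gives that step's reaction energy at B3LYP-D3(BJ)/def2-TZVP as the one at B3LYP-D3(BJ)/def2-SVP plus 1.1 kcal/mol; 0.7 kcal/mol is the margin (how far that span reaches from its median); the margin tells how well the one level can stand in for the other in this class, not how accurate either is. This step by the rule: -30.0 kcal/mol plus 1.1 kcal/mol comes to -28.9 kcal/mol, against -29.5 kcal/mol at B3LYP-D3(BJ)/def2-TZVP, 0.6 kcal/mol away, inside the margin.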